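Start with the groups on the reacting atoms, as drawn in `O=[C:1]([CH:9]=[N+:4]=[N-:6])[CH2:8]Cc1ccccc1Cl>>[N:6]#[N:4].O=[C:1]=[CH:9][CH2:8]Cc1ccccc1Cl`. The step drawn here, read from left to right, is a Wolff rearrangement. What sits on C1? It is a carbonyl carbon: it carries the oxygen through a double bond, and its two remaining bonds go to carbon, one to C9 and one to C8. And C9? This atom bears one hydrogen and is the carbon of the diazo group, joined by a double bond to N4, and N4 in turn is joined by a double bond to the terminal atom N6. The formal charges sit in this group: plus on N4, minus on N6. C8 is a methylene carbon with two hydrogens. Beside its bond to C1, it has a bond to a second methylene group, which carries no label, and that group stands on a benzene ring. The ring bears a chlorine on the carbon next to the one holding the chain. The second methylene group, the ring and the chlorine keep all their bonds as drawn.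

Which bonds change? Two bonds break, C8-C1 and C9-N4. One bond forms, C8-C9. C1-C9 rises to a double bond, and N4-N6 rises to a triple bond. What comes out? Two molecules: the dinitrogen `[N:6]#[N:4]`, built from N4 and N6 and free of formal charges, and the ketene `O=[C:1]=[CH:9][CH2:8]Cc1ccccc1Cl`. In the ketene, C9 bears its hydrogen and the new bond to C8, and C1 bears two double bonds, one to the oxygen and one to C9.

Both barriers count from the reactant at its lowest located minimum, at B3LYP-D3(BJ)/def2-SVP in the gas phase, with geometries and harmonic frequencies of that level; in this class one molecule passes through the saddle point. Added here is the change in zero-point energy, the energy that a molecule's vibrations keep even at absolute zero. The barrier goes from 45.2 kcal/mol in electronic energy to 41.5 kcal/mol with zero-point energy: by -3.7 kcal/mol. In the 104 reactions counted for this class the median correction is -3.6 kcal/mol, four in five from -3.9 kcal/mol to -3.3 kcal/mol. Taking 3.6 kcal/mol off the electronic barrier of each of these reactions gave the one with zero-point energy to within 0.3 kcal/mol in at least four cases in five: the margin to keep. For this reaction the median correction gives 41.6 kcal/mol, the computed barrier 41.5 kcal/mol: a gap of 0.1 kcal/mol, inside the margin. With the geometries unchanged, a better level, ωB97M-V/def2-TZVP, gives this step an electronic barrier of 34.8 kcal/mol.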